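`C[C:9]#[N+:5][O-:6].COC(=O)[C:1]1=[CH:3]CCC1=O`

At the saddle point the bonds change in a ring of five reacting atoms: C9, N5, O6, C1 and C3. The reaction as drawn is `C[C:9]#[N+:5][O-:6].COC(=O)[C:1]1=[CH:3]CCC1=O>>COC(=O)[C@:1]12C(=O)CC[C@H:3]1[C:9](C)=[N:5][O:6]2`. As drawn, from left to right, this step is a 1,3-dipolar cycloaddition of a nitrile oxide to an alkene.

What is the first molecule? It is the nitrile oxide `C[C:9]#[N+:5][O-:6]`. Its reacting part is the chain of C9, N5 and O6. C9 carries a methyl group and is triply bonded to N5. N5 bears a formal positive charge. O6, singly bonded to N5, bears a formal negative charge.

What is the second molecule? It is the alkene `COC(=O)[C:1]1=[CH:3]CCC1=O`, built on a ring of five carbon atoms. C1 and C3 are the two doubly bonded ring atoms. C1 carries a methyl ester group and is also bonded to the ring's ketone carbon. C3 carries one hydrogen and is also bonded to a ring methylene carbon. Two methylene carbons link C3 to the ketone carbon.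

Which bonds change? Two bonds form. C9-C3 forms between the methyl-bearing carbon of the nitrile oxide and the hydrogen-bearing carbon of the alkene. O6-C1 forms between the oxygen of the nitrile oxide and the ester-bearing carbon of the alkene. In the same step C3-C1 drops to a single bond and C9-N5 drops to a double bond. N5-O6 is drawn as a single bond on both sides.

What is new in the product `COC(=O)[C@@:1]12[O:6][N:5]=[C:9](C)[C@@H:3]1CCC2=O`? A second ring now shares C1 and C3 with the carbon ring. C1 bears O6, the ester group, the ketone carbon and C3. C3 bears C9, one hydrogen, a methylene carbon and C1. The formal charges on N5 and O6 are gone, and C1 and C3 are both drawn as stereocentres.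

B3LYP-D3(BJ)/def2-SVP for energies, geometries and harmonic frequencies alike, ideal gases at 298.15 K and 1 atm each; in this class two molecules meet at the saddle point, and barriers count from the separated molecules. Added here are the changes in zero-point energy and thermal enthalpy and the entropy term, which is minus the temperature times the change in entropy. 6.5 kcal/mol in electronic energy, 19.8 kcal/mol in free energy: a correction of +13.3 kcal/mol. By itself the entropy term is +13.0 kcal/mol: two molecules that moved freely are one unit at the saddle point, and that motion is now vibration. Over 1,460 counted reactions of the class: a median of +13.2 kcal/mol, +11.6 kcal/mol to +14.5 kcal/mol for four in five; here it lies inside that range. What to try on a further reaction of the class: add 13.2 kcal/mol, allow a margin of 1.6 kcal/mol; at least four cases in five stayed inside that. Here: 6.5 kcal/mol plus 13.2 kcal/mol makes 19.7 kcal/mol, against 19.8 kcal/mol computed: 0.1 kcal/mol apart, inside the margin.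

How often such an estimate holds was counted on some computed cases of the class; for further cases it may hold less often.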